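The question is how the four cycloaddition paths open to one dipole and one alkene differ in their new bonds, their transition states and their barriers.

All four paths share their starting structures. The dipole is `CC(=O)/[CH:2]=[N+:6](\C)[CH2-:7]`: N6 stands in the middle and carries a methyl group, C2 at one end bears the acetyl group, and C7 at the other end is a methylene carbon. The alkene is `COC[CH:1]=[CH2:9]`, with the methoxymethyl group on C1 and a methylene end at C9. Each drawn reaction forms two new carbon-carbon bonds and closes a five-membered ring with the nitrogen in it. On every path C9-C1 and C2-N6 drop to single bonds. The acetyl and methoxymethyl groups stay on the ring as substituents.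

The fork lies in which end of the dipole meets which end of the alkene. On the two paths named substituted carbons apart, drawn here as `CC(=O)/[CH:2]=[N+:6](\C)[CH2-:7].COC[CH:1]=[CH2:9]>>COC[C@@H:1]1[CH2:7][N:6](C)[C@@H:2](C(C)=O)[CH2:9]1`, C2-C9 forms and C7-C1 forms. The ring then runs N6, C2, C9, C1, C7, and the two carbons with substituents are joined through C9. On the two paths named substituted carbons bonded, drawn here as `CC(=O)/[CH:2]=[N+:6](\C)[CH2-:7].COC[CH:1]=[CH2:9]>>COC[C@@H:1]1[C@H:2](C(C)=O)[N:6](C)[CH2:7][CH2:9]1`, C2-C1 forms and C7-C9 forms. The ring then runs N6, C2, C1, C9, C7, and those two carbons are neighbours.

Each pairing goes by two names, exo and endo, and in all four transition states the acetyl carbonyl group is s-cis to the reacting C2-N6 double bond. The drawn products are `COC[C@H]1C[C@H](C(C)=O)N(C)C1` for exo substituted carbons apart, `COC[C@H]1CCN(C)[C@H]1C(C)=O` for endo substituted carbons bonded, `COC[C@@H]1CCN(C)[C@H]1C(C)=O` for exo substituted carbons bonded and `COC[C@@H]1C[C@H](C(C)=O)N(C)C1` for endo substituted carbons apart.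

Three questions are open. Which of the two new bonds is the longer at each transition state? How high is each barrier? Do the two pairings, or exo and endo within a pairing, stand apart in that barrier?

Charges are IAO charges and bond orders are Wiberg bond orders in the IAO basis, at B3LYP-D3(BJ)/def2-SVP.

Taking the paths in turn, C2-C9 at the transition state of the exo substituted carbons apart path, 2.45 Å, is longer than C7-C1, 2.29 Å. On the bonded side, C2-C1 at the transition state of the endo substituted carbons bonded path, 2.54 Å, is longer than C7-C9, 2.26 Å, and C2-C1 at the transition state of the exo substituted carbons bonded path, 2.54 Å, is longer than C7-C9, 2.23 Å. Back on the apart side, C2-C9 at the transition state of the endo substituted carbons apart path, 2.45 Å, is longer than C7-C1, 2.26 Å. As for the position along the path, the transition state is early in all four paths.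

Now the energies. For these, the setting, unless another is named: electronic energy, ωB97M-V/def2-TZVP//B3LYP-D3(BJ)/def2-SVP, the gas phase, with a barrier measured from the separated molecules. The calculation sets the four paths side by side, in rising order of the barrier in electronic energy above the separated molecules at ωB97M-V/def2-TZVP//B3LYP-D3(BJ)/def2-SVP in the gas phase: the exo substituted carbons bonded path, 1.6 kcal/mol, and the endo substituted carbons bonded path, 1.9 kcal/mol, about the same; the endo substituted carbons apart path, 3.3 kcal/mol, and the exo substituted carbons apart path, 3.5 kcal/mol, about the same.

Against one of the apart paths, the barrier in electronic energy above the separated molecules at ωB97M-V/def2-TZVP//B3LYP-D3(BJ)/def2-SVP in the gas phase of the exo substituted carbons bonded path lies 1.9 kcal/mol below that of the exo substituted carbons apart path. Against the other, the barrier in electronic energy above the separated molecules at ωB97M-V/def2-TZVP//B3LYP-D3(BJ)/def2-SVP in the gas phase of the exo substituted carbons bonded path lies 1.7 kcal/mol below that of the endo substituted carbons apart path. Within the bonded pair, the barrier in electronic energy above the separated molecules at ωB97M-V/def2-TZVP//B3LYP-D3(BJ)/def2-SVP in the gas phase of the exo substituted carbons bonded path and that of the endo substituted carbons bonded path lie 0.3 kcal/mol apart, which counts as about the same. The exo substituted carbons bonded path and the endo substituted carbons bonded path lie too close to name a winner.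

What do the alkene carbons carry at these saddle points? One apart transition state has a charge of -0.30 e on C9 at the transition state of the exo substituted carbons apart path and a charge of -0.18 e on C1. The same two atoms on a bonded path show a charge of -0.30 e on C9 at the transition state of the exo substituted carbons bonded path and a charge of -0.16 e on C1.

Across the whole reaction, from the starting molecules to each drawn ring, the paths line up in rising order of the reaction energy in electronic energy between the separate, relaxed molecules of the two sides at ωB97M-V/def2-TZVP//B3LYP-D3(BJ)/def2-SVP in the gas phase: the exo substituted carbons bonded path, -63.3 kcal/mol; the exo substituted carbons apart path, -62.1 kcal/mol, and the endo substituted carbons apart path, -61.7 kcal/mol, and the endo substituted carbons bonded path, -61.6 kcal/mol, about the same.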